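What can be trusted before any number comes in is the drawing. The step is `C1CC1[NH2+:6][BH3-:5].CC(C)[N:9]=[CH2:8]>>C1CC1[NH:6][BH2:5].CC(C)[NH:9][CH3:8]` for the isopropyl member and `C1CC1[NH2+:6][BH3-:5].N#CC[N:9]=[CH2:8]>>C1CC1[NH:6][BH2:5].N#CC[NH:9][CH3:8]` for the cyanomethyl member. N6 carries the cyclopropyl group and H6, and its neighbour B5 carries H5. In the imine, C8 is a methylene end doubly bonded to N9. H6-N9 and H5-C8 form, while H6-N6 and B5-H5 break. The one change is the group on N9, an atom that gains a bond, and C8 stands next to that atom.

From the structures the forecaster reasoned that the hydride move from B5 to C8 would be the demanding part. It thought that the cyano group should draw electron density off the imine and make C8 a keener acceptor. It argued that N9 would become a weaker base, but that this penalty should stay below the gain. The isopropyl group was thought to act the other way on C8. The forecaster concluded that the cyanomethyl member would have the lower barrier, and it guessed the size of that gap too.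

Unless something else is named, barriers are counted from the separated molecules and given in electronic energy, in the gas phase, at ωB97M-V/def2-TZVP//B3LYP-D3(BJ)/def2-SVP. The blind forecast that the cyanomethyl member would have the lower barrier holds: the barrier in electronic energy above the separated molecules at ωB97M-V/def2-TZVP//B3LYP-D3(BJ)/def2-SVP in the gas phase for the cyanomethyl member, 7.4 kcal/mol, is lower than that for the isopropyl member, 13.1 kcal/mol. How wide is the gap between the members? The barrier in electronic energy above the separated molecules at ωB97M-V/def2-TZVP//B3LYP-D3(BJ)/def2-SVP in the gas phase of the cyanomethyl member lies 5.7 kcal/mol below that of the isopropyl member. The blind forecast of 2.5 kcal/mol for the gap by which the cyanomethyl member would lie below the other, both barriers taken in electronic energy above the separated molecules at ωB97M-V/def2-TZVP//B3LYP-D3(BJ)/def2-SVP in the gas phase, came out 3.2 kcal/mol too small.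

What has to be known next is how each bond stands at the saddle point. By bond order is meant the Wiberg bond order in the IAO basis, at B3LYP-D3(BJ)/def2-SVP. The group sits on N9, and the bond to ask about is H6-N9. H6-N9 at the transition state of the cyanomethyl member, 1.50 Å, is longer than that bond at the transition state of the isopropyl member, 1.35 Å. In bond order, the share of its change in bond order that H6-N9 has made at the transition state of the isopropyl member, 37%, is larger than that at the transition state of the cyanomethyl member, 24%.

H6 comes from N6, so what of H6-N6? H6-N6 at the transition state of the cyanomethyl member, 1.14 Å, is shorter than that bond at the transition state of the isopropyl member, 1.24 Å. Its bond order tells this: the share of its change in bond order that H6-N6 has made at the transition state of the cyanomethyl member, 25%, is smaller than that at the transition state of the isopropyl member, 38%.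

At the other end of the imine bond, C8 takes H5 from B5. How long is H5-C8, and how far has it come? H5-C8 at the transition state of the isopropyl member, 1.50 Å, is longer than that bond at the transition state of the cyanomethyl member, 1.38 Å. In bond order, the share of its change in bond order that H5-C8 has made at the transition state of the cyanomethyl member, 47%, is larger than that at the transition state of the isopropyl member, 37%.

And B5-H5? The optimised structures have B5-H5 at 1.36 Å at the transition state of the isopropyl member and B5-H5 at 1.39 Å at the transition state of the cyanomethyl member. The share of its change in bond order that B5-H5 has made at the transition state of the isopropyl member, 41%, is smaller than that at the transition state of the cyanomethyl member, 50%.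

How evenly do the four bonds change within each member? At the transition state of the isopropyl member, H6-N9, H5-C8, H6-N6 and B5-H5 are about equally far along. At the transition state of the cyanomethyl member, H5-C8 is further along than H6-N9, and B5-H5 is further along than H6-N6 at the transition state of the cyanomethyl member. At the transition state of the cyanomethyl member, B5-H5 and H5-C8 are about equally far along, and at the transition state of the cyanomethyl member, H6-N6 and H6-N9 are about equally far along. Where on the path do the saddle points stand? The transition state is early in both members.

Where does the step end? The reaction energy in electronic energy between the separate, relaxed molecules of the two sides at ωB97M-V/def2-TZVP//B3LYP-D3(BJ)/def2-SVP in the gas phase for the cyanomethyl member, -33.8 kcal/mol, is lower than that for the isopropyl member, -29.5 kcal/mol.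

How far does the barrier hang on the level? The barrier in electronic energy above the separated molecules at B3LYP-D3(BJ)/def2-SVP in the gas phase for the cyanomethyl member, -0.9 kcal/mol, is lower than that for the isopropyl member, 4.7 kcal/mol.

Does the H6-N9 distance at the transition state go along with the barrier here?

In this pair the lower barrier in electronic energy above the separated molecules at ωB97M-V/def2-TZVP//B3LYP-D3(BJ)/def2-SVP in the gas phase goes with the longer H6-N9 distance at the transition state.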